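`CC(=O)c1ccc([C:4](=O)[O:2]/[CH:3]=[N:9]/C)cc1>>CC(=O)c1ccc([C:4](=O)[N:9](C)[CH:3]=[O:2])cc1`

`C/[N:9]=[CH:3]/[O:2][CH:4]=O>>C[N:9]([CH:3]=[O:2])[CH:4]=O`

The two reactions shown share their class: either one, taken from left to right as drawn, is a Mumm rearrangement.

A single change separates the two structures: C4 carries a 4-acetylphenyl group in the 4-acetylphenyl member and a hydrogen atom in the hydrogen member. On the left-hand side of each reaction stands one molecule in which the carbonyl carbon C4 is bound to O2, O2 is bound to C3, and C3 is joined by a double bond to N9, which bears a methyl group. On the right-hand side stands one molecule built from the same atoms in a new connection: N9 is bound to both C4 and C3, and O2 is now the carbonyl oxygen of C3. In both members the new bond is N9-C4, and O2-C4 breaks. C3-O2 rises to a double bond, and C3-N9 drops to a single bond. The changed group stands directly on C4, an atom whose bonds change, on both sides of each reaction: its neighbour through the changing bond is O2 on the left-hand side and N9 on the right-hand side. In the 4-acetylphenyl member, the ring carbon attached to C4 stands next to that reacting atom, and the acetyl group lies further off, on the ring carbon opposite.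

A reaction energy is, for both members, the difference between the reactant and the product, each at its lowest located minimum, left-hand side subtracted from right-hand side; the level B3LYP-D3(BJ)/def2-SVP and the gas phase are common to the four reaction energies; a difference of 1.0 kcal/mol or less is too close to call; above that, the lower reaction energy is the more negative or less positive one; the same structures, optimised at B3LYP-D3(BJ)/def2-SVP, are used for both kinds of energy, and the harmonic frequencies come from that level; the conditions behind a free energy are an ideal gas at 1 atm for each molecule, and 298.15 K.

In electronic energy, -19.4 kcal/mol is computed as the reaction energy of the 4-acetylphenyl member, -23.0 kcal/mol as that of the hydrogen member; the difference comes to 3.6 kcal/mol, and the lower value belongs to the hydrogen member.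

Taken in free energy, the reaction energy is -17.9 kcal/mol in the 4-acetylphenyl member's case and -22.0 kcal/mol in the hydrogen member's; the two differ by 4.1 kcal/mol, with the hydrogen member the lower.

The difference, the hydrogen member's reaction energy less the 4-acetylphenyl member's, is itself a reaction energy: that of a formal exchange, the hydrogen member's reaction run forwards and the 4-acetylphenyl member's run backwards.

The 4-acetylphenyl member's reaction energy shifts by +1.5 kcal/mol between electronic energy and free energy; the hydrogen member's shifts by +1.0 kcal/mol; that takes the difference from -3.6 kcal/mol to -4.1 kcal/mol: a change of 0.5 kcal/mol.

The count for this class covers 136 pairs built from 109 reactions: a reaction energy shifts by 1.6 kcal/mol in the median, a difference by 0.6 kcal/mol (sizes only); eight in ten differences change by 1.0 kcal/mol at most; for the 96 pairs that can be ranked in electronic energy, the ranking in free energy is the same in 91, reversed in none and too close to call in 5; this pair is part of that count.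

On a further pair from this class, estimate the difference in free energy by the one in electronic energy; eight times out of ten the two lie within 1.0 kcal/mol; the lower member stays the lower in 91 of 96 pairs that can be ranked; single reaction energies are shifted at least twice as much, 1.6 kcal/mol against 0.6 kcal/mol in the median; what is measured is the change of the kind of energy, not the error of the harmonic treatment.

In this pair the difference changes by 0.5 kcal/mol, within the rule's 1.0 kcal/mol; the hydrogen member stays the lower member, in electronic energy and in free energy.

How often such an estimate holds was counted on some computed cases of the class; for further cases it may hold less often.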